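A: Begin with what the forecaster could see: the structures, the bonds that change, the level and the medium. It saw no number of the calculation.

B: Show me the drawing it worked from.

A: Here it is: `N#C[C@H:9]1[C:7](=O)[CH:5]=[C:6]1C1CC1>>N#C/[CH:9]=[C:6](/C1CC1)[CH:5]=[C:7]=O`. The reactant has a four-membered ring. C7 carries the carbonyl oxygen, C9 carries the cyano group, C6 carries the cyclopropyl group, and C5 and C6 share the ring's double bond. C7-C9 breaks, C7-C5 rises to a double bond, C6-C9 rises to a double bond, and C5-C6 drops to a single bond. As drawn, from left to right, this step is an electrocyclic ring opening of a cyclobutenone to a vinylketene.

B: Where does the cyano group end up?

A: In the product it stands on C9, cis to C5, and C7 is the middle carbon of the ketene, bonded to C5 and to oxygen.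

B: What did the forecaster make of that for the barrier?

A: The forecaster reasoned that C7 and C9 would twist as they part, with the cyano group turning inward. It argued that the empty orbital of that group should mix favourably with the breaking bond, so the barrier should lie beneath that of the parent ring. The forecaster concluded that losing the four-membered ring should add driving force as well, and it guessed a figure for the enthalpy barrier on those terms.

B: And the saddle point?

A: The forecaster expected C7-C9 to be stretched there, and it guessed a distance for that bond. It pictured the carbons as substantially rehybridised and the pi system as not yet delocalised. The forecaster concluded that the transition state would sit in the middle of the path.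

B: Then take the breaking bond. What distance does the optimised geometry have?

A: The calculation has a C7-C9 distance of 1.60 Å at the reactant end of the path and a C7-C9 distance of 2.15 Å at the transition state. The forecast of 2.10 Å for C7-C9 was 0.05 Å too short, which counts as a hit.

B: How far have the bonds come at that point?

A: A word on the measure: the bond orders are of Wiberg's kind, in the IAO basis and the charges are IAO charges, at B3LYP-D3(BJ)/def2-SVP. The saddle point carries a C7-C9 bond order of 0.37 at the transition state. C7-C9 has covered 60% of the way to its product bond order. Around that bond stand a C7-C5 bond order of 1.31, a C6-C9 bond order of 1.19 and a C5-C6 bond order of 1.43. The blind forecast that the transition state would be central does not hold: this is a late transition state.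

B: What do the two atoms of the breaking bond carry?

A: On the carbonyl side the path runs from C7 with a charge of 0.39 e at the reactant end of the path to C7 with a charge of 0.43 e at the transition state. On the other side it runs from C9 with a charge of -0.20 e at the reactant end of the path to C9 with a charge of -0.30 e at the transition state.

B: Now the energies. What is the convention?

A: For the energies, barriers are counted from the minimum at the reactant end of the path; unless something else is named they are given in enthalpy, in the gas phase, at ωB97M-V/def2-TZVP//B3LYP-D3(BJ)/def2-SVP. The path has a single stage. The step comes with a reaction energy of -4.7 kcal/mol in enthalpy between the minima at the two ends of the path at ωB97M-V/def2-TZVP//B3LYP-D3(BJ)/def2-SVP in the gas phase.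

B: Does a continuum medium move the barrier?

A: Going from the gas phase to the SMD (solvation model based on density) continuum model of acetonitrile at B3LYP-D3(BJ)/def2-SVP, in electronic energy, moves the barrier, counted from the reactant at its lowest located minimum, by 0.1 kcal/mol, which counts as about the same. Going from the gas phase to the SMD (solvation model based on density) continuum model of toluene at B3LYP-D3(BJ)/def2-SVP, in electronic energy, moves the barrier, counted from the reactant at its lowest located minimum, by 0.3 kcal/mol, which counts as about the same.

B: And the barrier itself, level by level?

A: With the saddle point and the minima on both sides kept as optimised at B3LYP-D3(BJ)/def2-SVP, the barrier in enthalpy above the minimum at the reactant end of the path in the gas phase comes to 19.3 kcal/mol at B3LYP-D3(BJ)/def2-SVP, 23.1 kcal/mol at M06-2X/6-31G(d), 23.5 kcal/mol at ωB97X-D/6-311+G(d,p), 24.8 kcal/mol at ωB97X-D/def2-SVP and 22.2 kcal/mol at ωB97M-V/def2-TZVP. The blind forecast of 27.0 kcal/mol for the barrier in enthalpy above the minimum at the reactant end of the path at ωB97M-V/def2-TZVP//B3LYP-D3(BJ)/def2-SVP in the gas phase was 4.8 kcal/mol too high.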